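I begin with the groups in `Cl[C:6]1=[CH:4]C[CH:9]=[CH:1]1.FC(F)[CH:2]=[O:5]>>FC(F)[C@@H:2]1[C@H:9]2C[C@H:4]([C:6](Cl)=[CH:1]2)[O:5]1`. The ring `Cl[C:6]1=[CH:4]C[CH:9]=[CH:1]1` has five atoms. Chlorine sits on C6, and C6 is bonded to C4 and C1. C4 is a reacting atom, so the chlorine stands next to one end of the diene. The other end, C9, carries hydrogen and no other group. A methylene carbon links C9 to C4. In `[O:5]=[CH:2]C(F)F`, the difluoromethyl group sits on C2, the carbon of the carbonyl group, and O5 is the oxygen.

Now I pair the ends. C9 meets C2. C4 meets O5. Two bonds form: C9-C2 and C4-O5. C2-O5 drops to a single bond. C9-C1 drops to a single bond, and so does C6-C4. C1-C6 rises to a double bond, and the chlorine stays on C6. The step drawn here, read from left to right, is a hetero-Diels-Alder reaction of a diene with a heterodienophile. The transition state is endo, with difluoromethyl as the reference group, and its reacting atoms form a ring of six atoms.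

So what is the barrier? From which zero is it counted? At which level? I take these one at a time. What follows is electronic energy at ωB97M-V/def2-TZVP on geometries from B3LYP-D3(BJ)/def2-SVP in the gas phase, with each barrier counted from the separated molecules, wherever nothing else is named. The calculation gives a barrier of 14.6 kcal/mol in electronic energy above the separated molecules at ωB97M-V/def2-TZVP//B3LYP-D3(BJ)/def2-SVP in the gas phase.

The two partners also form a complex, and that is a second starting point. Counted from there, the same saddle point has a barrier of 20.0 kcal/mol in electronic energy above the complex of the two partners at ωB97M-V/def2-TZVP//B3LYP-D3(BJ)/def2-SVP in the gas phase.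

How far apart do the two zeros lie at the level of the geometries? Counted from the complex of the two partners the barrier in electronic energy at B3LYP-D3(BJ)/def2-SVP in the gas phase is 8.3 kcal/mol higher than counted from the separated molecules. Keep basis-set superposition in mind: with a double-zeta basis, partners that sit close use each other's basis functions, so the complex and the saddle point both come out a few kcal/mol too low relative to the separated molecules.

I leave the zero there and turn to the level. The structures stay fixed. What changes is the method that prices them. With the saddle point and the minima on both sides kept as optimised at B3LYP-D3(BJ)/def2-SVP, the barrier in electronic energy above the separated molecules in the gas phase comes to 10.3 kcal/mol at B3LYP-D3(BJ)/def2-SVP, 11.2 kcal/mol at M06-2X/6-31G(d), 15.1 kcal/mol at M06-2X/def2-TZVP, 7.5 kcal/mol at PBE0-D3(BJ)/def2-SVP and 14.6 kcal/mol at ωB97M-V/def2-TZVP.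

Now I take each level against the geometry's own. For the first pairing, from B3LYP-D3(BJ)/def2-SVP to M06-2X/6-31G(d)//B3LYP-D3(BJ)/def2-SVP the barrier, counted from the separated molecules, moves by 0.9 kcal/mol: the two values count as about the same; both barriers are in electronic energy in the gas phase. For the second, from B3LYP-D3(BJ)/def2-SVP to M06-2X/def2-TZVP//B3LYP-D3(BJ)/def2-SVP the barrier, counted from the separated molecules, rises by 4.8 kcal/mol; both barriers are in electronic energy in the gas phase. For the third, from B3LYP-D3(BJ)/def2-SVP to PBE0-D3(BJ)/def2-SVP//B3LYP-D3(BJ)/def2-SVP the barrier, counted from the separated molecules, falls by 2.8 kcal/mol; both barriers are in electronic energy in the gas phase.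

Where does the step lead? I still need its end point. The geometry level gives a reaction energy of -8.9 kcal/mol in electronic energy between the minima at the two ends of the path at B3LYP-D3(BJ)/def2-SVP in the gas phase. The home level gives a reaction energy of -13.2 kcal/mol in electronic energy between the minima at the two ends of the path at ωB97M-V/def2-TZVP//B3LYP-D3(BJ)/def2-SVP in the gas phase.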